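A: Here is the structure: `COc1cccc(OC)c1-c1n(-c2ccc(cc2)F)n[c:2]([C:1]([N:4]2[CH2:3][C@@H](C(O)=O)C[CH2:5]2)=[O:6])c1`. Start at the dimethoxyphenyl ring, bonded to a pyrazole. The pyrazole carries a fluorophenyl group on one nitrogen, and its carbon C2 holds the carbonyl carbon C1, with O6 on it. From C1 the path reaches N4, the nitrogen of a saturated five-membered ring, where C3 and C5 are bonded to N4 and a carboxylic acid sits on the ring carbon beside C3.

B: Then the moving part is C1-N4. The step is a turn around the bond from carbon to nitrogen of a tertiary amide.

A: What supplies the numbers?

B: The source of both geometries and energies is OrbMol v2, a neural network potential.

A: The forecast came blind: the forecaster had the kind of step, the drawing and a short note on the start, and no number. What was the reasoning?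

B: The forecaster took the barrier to come mostly from losing the donation of the nitrogen lone pair into the carbonyl, and judged the saturated ring a good donor that held its substituents tied back, which pointed somewhat above an open dialkyl amide. Against that, the pyrazole competed for conjugation and stayed conjugated with the carbonyl once N4 was disconnected, while twisting relieved crowding between a ring methylene and the pyrazole, which together brought the barrier down to the level of a benzamide. The gas phase took off a little more, as the polar planar form gained no extra stabilisation. The acid seemed able to reach O6 or a neighbouring site, and any such contact looked likely to add slightly to the barrier, as O6 was less basic at the transition state. The two aryl groups lay far from the axis and were counted as spectators. At the saddle point the forecaster pictured N4 pyramidalising and the axis stretching as it lost its partial double-bond character.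

A: Now the calculation. What came out?

B: Barriers start from the first minimum, in gas-phase electronic energy. The turn takes a climb of 16.4 kcal/mol to the saddle point. A single starting conformer lies behind the barrier. The guess for the barrier, 15.5 kcal/mol, came out 0.9 kcal/mol too low. End minus start comes to 0.2 kcal/mol, and the two count as level.

A: And the axis?

B: C1-N4 is 1.35 Å at the start, 1.43 Å in the transition structure and 1.35 Å at the end. The forecast of 1.45 Å for the axis at the saddle point came out 0.02 Å too long. C1-C2 runs from 1.49 Å at the start to 1.47 Å in the transition state and to 1.49 Å at the end. C1-O6 is 1.22 Å at the start, 1.21 Å at the saddle and 1.22 Å at the end.

A: What stands behind the model?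

B: OrbMol v2 aims to copy ωB97M-V in def2-TZVPD.

A: Which ring carbon sits by the carbonyl oxygen?

B: At the start C5 stands on the side of O6, and at the end C3 does. The torsion angle O6-C1-N4-C5 is about 0° at the start, 59° at the saddle and about 170° at the end. The torsion angle O6-C1-N4-C3 reads -59° at the saddle point, against about -170° at the start and about 0° at the end.

A: And the shape at N4 on the way over?

B: At the saddle point both groups on N4 lean toward O6, one on each face of the carbonyl plane. The sum of the three bond angles at N4 reads about 330° in the transition structure, against 360° at the start and 360° at the end. Only one of the two paths over the top was calculated.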